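`CC(C)(C)OC(=O)N1CCC([O:6][C@@H:4]2[CH2:1][CH2:7][C@@H:8]([O:5]c3cnc(C#N)cn3)[CH2:2][CH2:3]2)CC1`

The molecule joins a piperidine, a cyclohexane and a pyrazine through ether links. O6 connects C4 of the cyclohexane to the piperidine carbon across from its nitrogen, which carries a tert-butoxycarbonyl group, while O5 connects C8 to the pyrazine, whose cyano group stands across that ring from the ether. The structure is `CC(C)(C)OC(=O)N1CCC([O:6][C@@H:4]2[CH2:1][CH2:7][C@@H:8]([O:5]c3cnc(C#N)cn3)[CH2:2][CH2:3]2)CC1`. The moving part is the central ring, C4-C3-C2-C8-C7-C1, in which C4 and C8 lie across from each other. The motion is a cyclohexane ring moving out of its chair. O6 on C4 is equatorial and O5 on C8 is equatorial in the starting chair. Energies and structures were obtained with OrbMol v2, which is a neural network potential.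

The forecaster began from the two ether oxygens on opposite ring carbons, judged the starting chair relaxed and free of serious axial contacts, and placed the main cost of leaving it in the nearly eclipsed ring torsions of a half-chair-like region. As the moving part consisted mostly of methylene units, that cost was expected to stay near the value for the bare ring. The oxygen substituents were thought slim enough to add little crowding at the top, and the path was judged able to choose a kinder flattening if a substituted carbon lay in the flattened section. In the twist-boat, the forecaster reasoned, O6 and O5 could both remain roughly pseudo-equatorial, while the protected piperidine and the cyano-bearing pyrazine rode along, too remote to reach each other for any useful attraction. The altered orientation of the two polar carbon-oxygen bonds was given only a minor electrostatic role, and O5, attached to the electron-poor ring, was expected to stay planar throughout. A little pseudo-axial character then placed the end form slightly above the parent value.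

The calculation followed the central ring through this single step. The ring starts as a chair and ends as a twist-boat. The potential was fitted to ωB97M-V with def2-TZVPD. The ring's puckering amplitude goes from 0.58 Å in the chair to 0.59 Å in the transition structure and to 0.79 Å in the twist-boat. Energies are gas-phase electronic energy, counted from the starting minimum. The energy profile opens with a climb of 9.7 kcal/mol to the saddle point. One initial conformer underlies the barrier. The forecast of 10.8 kcal/mol for the barrier lay 1.1 kcal/mol too high. The second minimum sits 3.0 kcal/mol above the first. The profile then gives 6.7 kcal/mol for the reverse step. The guess of 6.0 kcal/mol for end minus start was 3.0 kcal/mol too high. This is the first leg of a ring inversion; the way on to the other chair was not computed.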